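Read the drawing from the reacting atoms outward: `CC[O-:3].CC(C)[S@+:4](C)[CH3:9]>>CC[O:3][CH3:9].CC(C)[S:4]C`. O3 carries the negative charge and sits on an ethyl group. S4 carries the positive charge and bears three carbon groups: an isopropyl group, a methyl group and the methyl carbon C9. C9 has three hydrogens and no other carbon on it. The right side shows two neutral molecules, with C9 on O3 and with S4 keeping its isopropyl and methyl groups. The O3-C9 bond forms and the C9-S4 bond breaks.

As drawn, from left to right, this step is a bimolecular nucleophilic substitution at an onium salt by an anion.

A blind forecaster reasoned that a methyl carbon would leave the backside approach of O3 unobstructed. The forecaster argued that the positive charge on S4 would make C9 strongly electrophilic and the departing sulfide an excellent leaving group. It thought that ethoxide would be an excellent nucleophile toward a methyl carbon. It reasoned that the medium would screen the attraction between the ions. The forecaster expected the anion to lose much of its solvation on the way to the saddle point. The forecaster judged that the open carbon and the good leaving group would count for more than these two costs.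

For the overall energy change, the forecaster reasoned that a strong carbon-oxygen bond would replace a weaker carbon-sulfur bond. It argued that neutralising two ions would release a great deal of electrostatic energy. The forecaster expected the loss of ionic solvation to give back only part of that. It concluded that the step would run downhill.

Before any number, the ground rules. The setting, unless another is named: electronic energy, ωB97M-V/def2-TZVP//B3LYP-D3(BJ)/ma-def2-SVP (with p functions on hydrogen), a conductor-like polarizable continuum model of acetonitrile, with a barrier measured from the separated molecules; the geometries were optimised in that medium too.

The calculation gives this step a 7.4 kcal/mol barrier in electronic energy above the separated molecules at ωB97M-V/def2-TZVP//B3LYP-D3(BJ)/ma-def2-SVP (with p functions on hydrogen) in a conductor-like polarizable continuum model of acetonitrile. The blind forecast of 9.0 kcal/mol for the barrier in electronic energy above the separated molecules at ωB97M-V/def2-TZVP//B3LYP-D3(BJ)/ma-def2-SVP (with p functions on hydrogen) in a conductor-like polarizable continuum model of acetonitrile lies 1.6 kcal/mol over the calculated value and counts as a hit.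

A chemist wants to know what that barrier becomes as the other terms come in. Next comes a 7.6 kcal/mol barrier in electronic energy with zero-point energy above the separated molecules at ωB97M-V/def2-TZVP//B3LYP-D3(BJ)/ma-def2-SVP (with p functions on hydrogen) in a conductor-like polarizable continuum model of acetonitrile. After that stands a 7.9 kcal/mol barrier in enthalpy above the separated molecules at ωB97M-V/def2-TZVP//B3LYP-D3(BJ)/ma-def2-SVP (with p functions on hydrogen) in a conductor-like polarizable continuum model of acetonitrile. Moving on to free energy, the saddle point sits at a 17.0 kcal/mol barrier in free energy (harmonic, 1 atm) above the separated molecules at ωB97M-V/def2-TZVP//B3LYP-D3(BJ)/ma-def2-SVP (with p functions on hydrogen) in a conductor-like polarizable continuum model of acetonitrile. Changing how the low modes count, one reaches an 18.6 kcal/mol barrier in free energy (low modes after Grimme, 1 atm) above the separated molecules at ωB97M-V/def2-TZVP//B3LYP-D3(BJ)/ma-def2-SVP (with p functions on hydrogen) in a conductor-like polarizable continuum model of acetonitrile.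

A standard state is the reference pressure or concentration that every dissolved partner is taken to have when its free energy is quoted. At the other standard state the harmonic treatment stands at a 15.1 kcal/mol barrier in free energy (harmonic, 1 M) above the separated molecules at ωB97M-V/def2-TZVP//B3LYP-D3(BJ)/ma-def2-SVP (with p functions on hydrogen) in a conductor-like polarizable continuum model of acetonitrile. The treatment of the low modes then stands at a 16.7 kcal/mol barrier in free energy (low modes after Grimme, 1 M) above the separated molecules at ωB97M-V/def2-TZVP//B3LYP-D3(BJ)/ma-def2-SVP (with p functions on hydrogen) in a conductor-like polarizable continuum model of acetonitrile.

So far every barrier has started from the separated molecules. The anion and the cation can also meet in a complex, and that minimum at the reactant end of the path is a starting point of its own. Counted from there, the climb comes out as an 18.9 kcal/mol barrier in electronic energy above the complex of the two partners at ωB97M-V/def2-TZVP//B3LYP-D3(BJ)/ma-def2-SVP (with p functions on hydrogen) in a conductor-like polarizable continuum model of acetonitrile. The same starting point carries an 18.4 kcal/mol barrier in free energy (low modes after Grimme, 1 atm) above the complex of the two partners at ωB97M-V/def2-TZVP//B3LYP-D3(BJ)/ma-def2-SVP (with p functions on hydrogen) in a conductor-like polarizable continuum model of acetonitrile.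

The gap between the two starting points is a number of its own. Counted from the complex of the two partners the barrier in electronic energy at B3LYP-D3(BJ)/ma-def2-SVP (with p functions on hydrogen) in a conductor-like polarizable continuum model of acetonitrile is 8.4 kcal/mol higher than counted from the separated molecules. One caution: in a basis of this size each partner borrows the other's basis functions once the two are close, which lowers the complex and the transition state by a few kcal/mol against the separated molecules (basis-set superposition).

Where does the step lead? The two sides show a reaction energy that comes to -44.7 kcal/mol in electronic energy between the separate, relaxed molecules of the two sides at ωB97M-V/def2-TZVP//B3LYP-D3(BJ)/ma-def2-SVP (with p functions on hydrogen) in a conductor-like polarizable continuum model of acetonitrile. The blind forecast of -55.0 kcal/mol for the reaction energy in electronic energy between the separate, relaxed molecules of the two sides at ωB97M-V/def2-TZVP//B3LYP-D3(BJ)/ma-def2-SVP (with p functions on hydrogen) in a conductor-like polarizable continuum model of acetonitrile lies 10.3 kcal/mol under the calculated value. The path has a reaction energy that comes to -33.9 kcal/mol in electronic energy between the minima at the two ends of the path at ωB97M-V/def2-TZVP//B3LYP-D3(BJ)/ma-def2-SVP (with p functions on hydrogen) in a conductor-like polarizable continuum model of acetonitrile. The step also shows a reaction energy that comes to -34.2 kcal/mol in electronic energy between the minima at the two ends of the path at B3LYP-D3(BJ)/ma-def2-SVP (with p functions on hydrogen) in a conductor-like polarizable continuum model of acetonitrile.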